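Which bonds have to change when the two molecules in `CCOC(=O)[C:9]#[N+:4][S-:5].C[C:7](C)=[CH:8]OC(F)(F)F>>CCOC(=O)[C:9]1=[N:4][S:5][C:7](C)(C)[C@@H:8]1OC(F)(F)F` react, and how far does the barrier of this step move between two calculations on the same geometries?

Two bonds have to be made, C9-C8 and S5-C7, and no bond breaks; C9-N4 drops to a double bond and C8-C7 drops to a single bond. As drawn, from left to right, this step is a 1,3-dipolar cycloaddition of a nitrile sulfide to an alkene.

Start with the nitrile sulfide, `CCOC(=O)[C:9]#[N+:4][S-:5]`. Its reacting unit is a chain of three atoms running from sulfur through nitrogen to carbon. S5 is a terminal atom and carries the formal negative charge. N4 carries the formal positive charge and has S5 and C9 as its two neighbours. C9 is joined to N4 by a triple bond, and its other substituent is an ethyl ester group, attached through the carbonyl carbon. S5 and C9 are the two ends of the chain, and each end takes up a new bond.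

The alkene, `C[C:7](C)=[CH:8]OC(F)(F)F`, has C7 and C8 joined by its double bond. C7 carries two methyl groups and no hydrogen. C8 carries one hydrogen and a trifluoromethoxy group, bound through oxygen. The reaction as drawn pairs the ends in one particular way: C8, the carbon with the oxygen, meets C9, and C7, the carbon with the two methyl groups, meets S5.

The product, `CCOC(=O)[C:9]1=[N:4][S:5][C:7](C)(C)[C@@H:8]1OC(F)(F)F`, has a new five-membered ring of C9, N4, S5, C7 and C8, and the formal charges are gone. C8 is now a stereocentre, drawn as one configuration.

Geometries from B3LYP-D3(BJ)/def2-SVP; on them electronic energies in the gas phase, barriers from the separated molecules. This step's barrier reads 11.6 kcal/mol at M06-2X/def2-TZVP and 9.5 kcal/mol at ωB97M-V/def2-TZVP, a move by -2.1 kcal/mol. Over 453 steps of the class, computed alike, that change has a median of -1.4 kcal/mol; its middle eight tenths run from -2.0 kcal/mol to -0.9 kcal/mol: this step lies under the lower end of that span. Add the class's median to a barrier at M06-2X/def2-TZVP: in eight of ten or more of these steps the sum lay within 0.6 kcal/mol of the barrier at ωB97M-V/def2-TZVP; on a next step of the class allow for as much. For this step the sum is 10.2 kcal/mol and the barrier at ωB97M-V/def2-TZVP 9.5 kcal/mol: 0.7 kcal/mol apart, outside the allowance.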